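How high is the barrier to this turn, and where does the end lie against the start? The molecule is `[NH:4]([C:5]([c:3]1[o:6]c(c[cH:9]1)[N+]([O-])=O)=[O:2])[c:1]1[cH:7]ccc2c1C(=O)NC2=O`. The motion is a turn around the bond from carbon to nitrogen of an N-aryl amide. The axis C5-N4 joins a carbonyl carbon to an amide nitrogen. C5 bears O2 and, through C3, a five-membered furan ring; on C3 sit the ring oxygen O6 and the ring carbon C9, and the carbon on the far side of O6 carries a nitro group. N4 bears H4 and C1, a carbon of a benzene ring fused to a five-membered imide ring. C1 has C7 on one flank and on the other a fusion carbon that holds an imide carbonyl. Both geometries and energies come from a neural network potential, OrbMol v2. The drawing leaves several matters open. Does the axis stretch on the way over? Does N4 keep its geometry? Do the benzene ring and the furan ring stay in the amide plane? What becomes of the contact between H4 and the furan oxygen? The shape along the path comes first. C1 and H4 trade places: C1 is on the side of O2 at the start, H4 at the end. The torsion O2-C5-N4-H4 passes from about 180° through 74° in the transition structure to about 20°. The torsion angle O2-C5-N4-C1 reads -72° at the saddle point, against about 0° at the start and about -160° at the end. At the saddle point C1 and H4 straddle the carbonyl plane and lean toward O2. C5-N4 goes from 1.36 Å at the start to 1.43 Å at the transition state and to 1.37 Å at the end. The total of the bond angles around N4 moves from 360° through about 350° in the transition state to 360°. The twist about N4-C1 (zero when flat) moves from about 0° through about 25° at the saddle point to about 25°. The tilt about C5-C3, counted from flat, goes from about 0° at the start to about 0° at the transition state and to about 30° at the end. OrbMol v2 imitates ωB97M-V with def2-TZVPD. At the start the contact H4···O6 is 2.3 Å, at the saddle point 3.3 Å, at the end 3.8 Å. The measure is gas-phase electronic energy, from the first minimum. The path crosses a saddle point 17.2 kcal/mol above the start. One initial conformer underlies the barrier. The end lies 7.7 kcal/mol above the start. The profile also gives 9.5 kcal/mol for the reverse step. Only one of the two ways over the top was followed.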